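What does this bicyclic ether do when it comes apart, and how high is the barrier?

Start with the drawing: `FC(F)(F)[C:7]1=[C:6](C(F)(F)F)[C@@:5]2(C3OCCO3)O[C@@H:3]1[CH:8]=[CH:9]2>>FC(F)(F)[c:7]1[c:6](C(F)(F)F)[c:5](C2OCCO2)o[cH:3]1.[CH:9]#[CH:8]`. On the left stands a six-membered carbon ring spanned by one oxygen bridge. The two ends of that bridge are C3 and C5. C3 carries a hydrogen, and C5 carries a dioxolane ring, joined through the carbon between that ring's two oxygens. On one side of the bicycle lie C6 and C7, linked by a double bond; C6 is the neighbour of C5, C7 is the neighbour of C3, and each of the two carries a trifluoromethyl group. On the other side lie C8 and C9, also linked by a double bond, each with a hydrogen; C8 is the neighbour of C3 and C9 is the neighbour of C5.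

Now look across the arrow. The right side holds two molecules: a furan ring that carries the dioxolane ring and both trifluoromethyl groups, and acetylene. Acetylene consists of C8 and C9 with their hydrogens, so the bonds that tied this pair to the bridge ends have to go: C5-C9 breaks and C3-C8 breaks. No new bond forms between atoms that were apart. The bridging oxygen stays attached to C3 and C5 and becomes the ring oxygen of the furan. Follow the remaining ring around: C5-C6 gains double-bond character, C7-C3 does too, and C6-C7 drops to a single bond. C8-C9, a double bond on the left, is a triple bond on the right. All of these changes belong to the same step, with one saddle point between the bicycle and the two products.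

What remains is the height of that saddle point. Energies are electronic, at B3LYP-D3(BJ)/def2-SVP; the barrier is counted from the minimum at the reactant end of the path; each number in a solvent rests on single points at the gas-phase geometries and is set against the gas phase; 0.5 kcal/mol or less counts as about the same. The calculation finds a barrier of 37.1 kcal/mol in the gas phase for this step. Acetonitrile lowers the barrier by 0.1 kcal/mol in the conductor-like model and raises it by 0.7 kcal/mol in SMD: the first counts as about the same as in the gas phase. Toluene leaves the barrier unchanged to the tenth of a kcal/mol in the conductor-like model and raises it by 1.0 kcal/mol in SMD: the first counts as about the same as in the gas phase. Acetonitrile and toluene leave the barrier about where the other does, 0.1 kcal/mol apart, both in the conductor-like model. By charge is meant the IAO charge. The labelled atoms are the six ring carbons of the bicycle as drawn, C3, C5, C6, C7, C8 and C9, and at them C5-C9 and C3-C8 break, C5-C6 and C7-C3 gain double-bond character, C8-C9 becomes a triple bond and C6-C7 drops to a single bond. Signs aside, the labelled atoms bear 0.15 e more charge at the transition state than at the reactant end of the path. In every 100 steps computed alike whose labelled atoms bear over 0.10 e more charge, signs aside, at the transition state, acetonitrile in the conductor-like model lowers the barrier in 62, raises it in 17 and leaves it about the same in 21: this step belongs to the 21 with about the same barrier; in SMD acetonitrile raises this step's barrier.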